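The bonds that have to break in `O=[C:1]1[CH2:4][C@@H:5](c2ccccn2)[O:2]1>>O=[C:1]=[O:2].c1ccc([CH:5]=[CH2:4])nc1` are C4-C1 and C5-O2, and the drawing has no bond forming between atoms that are unbonded in the reactant. As drawn, from left to right, this step is a loss of carbon dioxide from a beta-lactone ([2+2] cycloreversion to an alkene). The reactant is a four-membered ring of C1, C4, C5 and O2, with the ester linkage between C1 and O2. C1 is the carbonyl carbon: it carries a doubly bonded oxygen outside the ring and single bonds to O2 and C4. C4 is a methylene carbon with two hydrogens, joined to C1 and C5. C5 carries one hydrogen and a pyridine ring, attached through the carbon next to the pyridine nitrogen, and it is the one stereocentre of the reactant. Each of the two products takes two of the four ring atoms. C1 and O2 leave as carbon dioxide, in which O2-C1 rises to a double bond. C4 and C5 make up the alkene, in which C4-C5 rises to a double bond. C4 is its methylene end, and C5 is the alkene carbon bearing the pyridine ring. Each barrier stands above the reactant at its lowest located minimum; no structure was relaxed in a solvent model: each such model acts on the gas-phase geometries as they are; one level serves throughout, B3LYP-D3(BJ)/def2-SVP, and the energies are electronic. For this step the calculation gives a barrier of 34.4 kcal/mol in the gas phase and of 29.2 kcal/mol in a conductor-like polarizable continuum model of acetonitrile; the shift with the change of medium is -5.2 kcal/mol. Among the steps counted for the class, 172 in all, the shift of the barrier has -4.1 kcal/mol as its median and -6.8 kcal/mol to -0.6 kcal/mol as the span of eight in ten; this step belongs to those counted and lies within that span. Where a further step of this class comes in, to get the barrier in the conductor-like model of acetonitrile, take 4.1 kcal/mol off the one in the gas phase, the margin being 3.5 kcal/mol, the span's greatest distance from the median; the margin speaks of the shift alone and leaves open whether the continuum model is right; at 3.5 kcal/mol the margin is over half of the median's 4.1 kcal/mol: the rule says which way the barrier shifts rather than how far. Carried out on this step, the rule gives 34.4 kcal/mol less 4.1 kcal/mol, that is 30.3 kcal/mol; in the conductor-like model of acetonitrile the calculation finds 29.2 kcal/mol; the two lie 1.1 kcal/mol apart, inside the margin; had nothing been taken off, 5.2 kcal/mol would lie between the two. With the geometries unchanged, a better level, ωB97M-V/def2-TZVP, gives this step a gas-phase barrier of 41.6 kcal/mol.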